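The bonds to look at in `FC(F)(F)[C:3]1=[C:7](C(F)(F)F)[C@:1]2(c3ccc(Br)cc3)O[C@H:6]1[CH:5]=[CH:2]2>>FC(F)(F)[c:3]1[c:7](C(F)(F)F)[c:1](-c2ccc(Br)cc2)o[cH:6]1.[CH:2]#[CH:5]` are C1-C2 and C6-C5: both break, and the drawing calls for no new bond between atoms that were apart. Follow the atoms. C1 carries the bromophenyl ring and is bonded to the bridging oxygen, to C7 and to C2. C6 carries a hydrogen and is bonded to the same oxygen, to C3 and to C5. C3 and C7 each bear a trifluoromethyl group, and C2 and C5 each bear a hydrogen. With C1-C2 and C6-C5 gone, C2 and C5 leave as a two-carbon piece, `C#C`, still joined to each other. What remains is the five-membered ring of oxygen, C1, C7, C3 and C6, which is the furan `FC(F)(F)[c:3]1[cH:6]o[c:1](-c2ccc(Br)cc2)[c:7]1C(F)(F)F`, with the bromophenyl ring on C1 and the two trifluoromethyl groups on C7 and C3. As drawn, from left to right, this step is a retro-Diels-Alder loss of an alkyne from a 7-oxanorbornadiene to a furan.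

The saddle point of this step and the minima on both sides were optimised at B3LYP-D3(BJ)/def2-SVP in the gas phase, and every other level here is a single point on those same geometries. A chemist planning around this step has two plain questions. How high is the barrier at each of these levels, and how far apart do the levels sit for one and the same saddle point? And what does the energy of the whole change come to at each? For the accounts that come now, energies are given in electronic energy at B3LYP-D3(BJ)/def2-SVP in the gas phase, unless something else is named, and a barrier is counted from the reactant at its lowest located minimum.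

The shifts come first, each measured from the level of the geometry. To begin, in electronic energy in the gas phase, the change from B3LYP-D3(BJ)/def2-SVP to B3LYP/6-31G(d)//B3LYP-D3(BJ)/def2-SVP raises the barrier, counted from the reactant at its lowest located minimum, by 1.2 kcal/mol. Next, in electronic energy in the gas phase, the change from B3LYP-D3(BJ)/def2-SVP to B3LYP-D3(BJ)/6-31G(d)//B3LYP-D3(BJ)/def2-SVP raises the barrier, counted from the reactant at its lowest located minimum, by 1.2 kcal/mol. Then, in electronic energy in the gas phase, the change from B3LYP-D3(BJ)/def2-SVP to M06-2X/6-31G(d)//B3LYP-D3(BJ)/def2-SVP raises the barrier, counted from the reactant at its lowest located minimum, by 3.3 kcal/mol. For the last of the four, in electronic energy in the gas phase, the change from B3LYP-D3(BJ)/def2-SVP to ωB97X-D/def2-SVP//B3LYP-D3(BJ)/def2-SVP raises the barrier, counted from the reactant at its lowest located minimum, by 7.2 kcal/mol.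

Now the barriers themselves, in that same order of levels and with the geometry's own level at the head. On the geometries optimised at B3LYP-D3(BJ)/def2-SVP, the saddle point's and those of the minima on both sides, the barrier in electronic energy above the reactant at its lowest located minimum in the gas phase comes to 33.9 kcal/mol at B3LYP-D3(BJ)/def2-SVP, 35.1 kcal/mol at B3LYP/6-31G(d), 35.1 kcal/mol at B3LYP-D3(BJ)/6-31G(d), 37.2 kcal/mol at M06-2X/6-31G(d) and 41.1 kcal/mol at ωB97X-D/def2-SVP.

The other question concerns the two ends of the path: the bridged reactant on one side, the furan and the alkyne on the other. The calculation gives a reaction energy of 11.9 kcal/mol in electronic energy between the separate, relaxed molecules of the two sides at B3LYP-D3(BJ)/def2-SVP in the gas phase. Next in line stands a reaction energy of 6.8 kcal/mol in electronic energy between the separate, relaxed molecules of the two sides at B3LYP/6-31G(d)//B3LYP-D3(BJ)/def2-SVP in the gas phase. The following level brings a reaction energy of 14.1 kcal/mol in electronic energy between the separate, relaxed molecules of the two sides at B3LYP-D3(BJ)/6-31G(d)//B3LYP-D3(BJ)/def2-SVP in the gas phase. The same two ends then carry a reaction energy of 14.0 kcal/mol in electronic energy between the separate, relaxed molecules of the two sides at M06-2X/6-31G(d)//B3LYP-D3(BJ)/def2-SVP in the gas phase. The series ends on a reaction energy of 17.2 kcal/mol in electronic energy between the separate, relaxed molecules of the two sides at ωB97X-D/def2-SVP//B3LYP-D3(BJ)/def2-SVP in the gas phase.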